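`c1ccc2c(c1)C[C@H]([C@H](c1cc[c:2]([I:1])cc1)n1cnnn1)O2.[Cu:3]<-1(<-[n]2c(-c3cccc[n]31)cccc2)[N:4]1C(CCC1)=O>>[Cu:3]<-1(<-[n]2ccccc2-c2cccc[n]21)([c:2]1ccc(cc1)[C@H](n1cnnn1)[C@@H]1Oc2ccccc2C1)([N:4]1C(CCC1)=O)[I:1]`. At one end of the drawing sits a dihydrobenzofuran, whose ring carbon beside oxygen holds a carbon carrying a tetrazole, attached through nitrogen, and a benzene ring; across that ring, para to this carbon, C2 holds I1, the pair presented to the metal Cu3. Energies and coordinates were obtained with OrbMol v2, which is a neural network potential. In the starting complex Cu3 carries bipyridine and a deprotonated pyrrolidinone. At the start the two molecules form one complex. At the start the aryl halide lies beside the complex and is not bound to Cu3, so the barrier holds its whole approach. What happens here is an oxidative addition of an aryl halide to a neutral copper complex. By the drawing, Cu3-C2 and Cu3-I1 form, and C2-I1 breaks.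

The forecaster had the drawing, the kind of step, the method and a note on the starting form, and no number. It judged Cu3 electron-rich, with the anionic N4 pushing density onto it, and took that donation as what made attack on C2-I1 possible at all, though the reluctance of copper to give up electrons from its d shell kept the climb hard. The aryl ring seemed poorly activated, its benzylic substituent pulling only weakly on the ring, and although the weak C2-I1 bond made iodide a good partner, the metal held no precoordinated substrate. Dispersion and contacts between the tetrazole and the complex were thought to sink the starting minimum, adding to the climb counted from it. The saddle point was pictured as a concerted insertion, fairly late on a climbing step, with Cu3-C2 almost formed and C2-I1 well stretched. The forecaster expected the product to be a tightly packed copper species with a long Cu3-I1 bond and a weakened hold by the bipyridine, its new bonds only partly repaying the broken bond and the promotion cost. It was taken to stay clearly above the start, with only a shallow well for return.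

All three points were computed with paired spins, as a singlet. OrbMol v2 aims to copy ωB97M-V/def2-TZVPD, and a small network trained at that level on similar steps corrected its electronic energies. Zero-point energy is left out of the electronic energies. Gas-phase electronic energy is meant, counted from the starting form. The calculation found a 33.5 kcal/mol barrier. The start is one located arrangement of the partners, in one conformer, which need not be the lowest. On the barrier the forecaster named 30.0 kcal/mol, which is 3.5 kcal/mol too low. Counted from the start, the final form is 27.7 kcal/mol higher, leaving 5.8 kcal/mol for the reverse step. For the end minus the start the forecast was 14.0 kcal/mol, 13.7 kcal/mol too low. Cu3-C2 goes from 2.06 Å at the saddle point to 1.90 Å at the end. For Cu3-C2 at the saddle the guess stood at 2.00 Å, 0.06 Å too short. C2-I1 is 2.41 Å in the transition structure, against 2.09 Å at the start and 3.03 Å at the end. The forecast of 2.38 Å for C2-I1 at the saddle point came out 0.03 Å too short. At the transition state Cu3-I1 is 2.54 Å, at the end 2.49 Å, and at the transition state the angle C2-Cu3-I1 is 62°, at the end 86°. Cu3-N4 is 1.97 Å in the transition state and 1.89 Å at the end, and the angle N4-Cu3-C2 runs from 92° at the transition state to 84° at the end. The earlier and later steps of the cycle were left out. One nitrogen of the chelating ligand is held only loosely by copper once this step has ended.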